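Let us begin with what the forecaster could see: the structures, the level, the medium and the bonds that change. What it could not see is any number from the calculation. We write the step on the board as drawn: `C[C@H:4]1[CH:9]=[C:5](C2OCCO2)[CH2:8][N:3]=[N:7]1>>C/[CH:4]=[CH:9]/[C:5](C1OCCO1)=[CH2:8].[N:3]#[N:7]`.

The step drawn here, read from left to right, is a retro-Diels-Alder loss of dinitrogen from a 3,6-dihydropyridazine to a diene.

The molecule on the left holds a six-membered ring with two neighbouring nitrogens. Its atoms run from C4 through C9, C5, C8 and N3 to N7, which closes back onto C4. C4 carries the methyl group, C5 carries the dioxolanyl group, and C8 is a methylene. The ring has two double bonds, C9-C5 and N3-N7. Reading across the arrow, C4-N7 and C8-N3 break. C4-C9 rises to a double bond, C5-C8 rises to a double bond, and C9-C5 drops to a single bond. N3 and N7 leave as dinitrogen, and the four carbons stay behind as the diene.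

Now we follow the forecaster's thinking. The forecaster reasoned that the strong nitrogen-nitrogen triple bond and the new conjugation of the diene should make the step strongly exothermic. It concluded that the transition state should not lie late, and it expected a central one. The forecaster reasoned that the methyl group on C4 would stabilise partial radical or cationic character there. It expected C4-N7 to be stretched further, and it expected C8-N3 to lag somewhat. Both bonds were expected to be stretched well beyond their normal length. For the barrier, the forecaster reasoned that this loss of dinitrogen should cost less than the corresponding carbon-carbon cleavage of a cyclohexene, and that the methyl group should shave a little from it. The forecaster concluded with one value for the barrier and one value for each of the two lengths.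

Now we turn to the calculation and look at the motion across the pass. The path has a single stage, and the mode that crosses it carries a single imaginary frequency of 515i cm-1. C4-N7 makes up 49% of the stretching of the two breaking bonds in the imaginary mode, and C8-N3 makes up 51% of the stretching of the two breaking bonds in the imaginary mode.

What are the lengths of the two breaking bonds? We put C4-N7 on the board, and the optimised structures give a C4-N7 distance of 1.52 Å at the reactant end of the path and a C4-N7 distance of 1.86 Å at the transition state. The forecast of 2.25 Å for C4-N7 is 0.39 Å longer than the calculated value.

The partner bond on the methylene side comes next, with a C8-N3 distance of 1.51 Å at the reactant end of the path and a C8-N3 distance of 1.80 Å at the transition state. The forecast of 2.10 Å for C8-N3 is 0.30 Å longer than the calculated value. Side by side, C4-N7 at the transition state, 1.86 Å, is longer than C8-N3, 1.80 Å.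

How high is the pass? The level is ωB97M-V/def2-TZVP//B3LYP-D3(BJ)/def2-SVP in the gas phase and the energies are given in electronic energy, unless something else is named; a barrier is counted from the reactant at its lowest located minimum. For the whole change from left to right, the calculation has a reaction energy in electronic energy between the separate, relaxed molecules of the two sides at ωB97M-V/def2-TZVP//B3LYP-D3(BJ)/def2-SVP in the gas phase that comes to -34.9 kcal/mol. On the way there, the molecule has to cross a barrier in electronic energy above the reactant at its lowest located minimum at ωB97M-V/def2-TZVP//B3LYP-D3(BJ)/def2-SVP in the gas phase that comes to 12.4 kcal/mol. The blind forecast of 29.0 kcal/mol for the barrier in electronic energy above the reactant at its lowest located minimum at ωB97M-V/def2-TZVP//B3LYP-D3(BJ)/def2-SVP in the gas phase lies 16.6 kcal/mol over the calculated value.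

We finish with the bonding itself. Charges are IAO charges and bond orders are Wiberg bond orders in the IAO basis, at B3LYP-D3(BJ)/def2-SVP. The two carbon-nitrogen bonds stand at a bond order of 0.56 for C4-N7 at the transition state and a bond order of 0.61 for C8-N3. Around the four carbons we read a bond order of 1.27 for C4-C9, a bond order of 1.25 for C5-C8 and a bond order of 1.55 for C9-C5. Between the two nitrogens there is a bond order of 2.34 for N3-N7.

We can set these bond orders on a scale from one side of the arrow to the other. C4-N7 has covered 40% of the way to its product bond order, and C8-N3 has covered 35% of the way to its product bond order. The two breaking bonds have made 38% of their change in bond order on average, and the calculation has a synchronicity of 0.94 at the transition state. Along the path C4-N7 and C8-N3 change together, and at the transition state, C4-N7 and C8-N3 are about equally far along. The blind forecast that the transition state would be central does not hold: the transition state is early.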